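`Clc1cccc([C:7]#[N+:5][O-:4])c1.C[C:1]#[CH:6]>>C[c:1]1[c:7](-c2cccc(Cl)c2)[n:5][o:4][cH:6]1`

`Clc1cccc([C:7]#[N+:5][O-:4])c1.CO[C:1]#[CH:6]>>CO[c:1]1[c:7](-c2cccc(Cl)c2)[n:5][o:4][cH:6]1`

Each of the two reactions drawn here, read from left to right, is a 1,3-dipolar cycloaddition of a nitrile oxide to an alkyne.

Both reactions share the nitrile oxide `[O-:4][N+:5]#[C:7]c1cccc(Cl)c1`, with a triple bond C7-N5, a positive formal charge on N5 and a negative formal charge on O4. C7 carries a benzene ring with a chlorine atom in the meta position. Each reaction also uses a terminal alkyne with the triple bond C1-C6, where C6 bears a hydrogen atom: propyne, `[CH:6]#[C:1]C`, in the methyl member and methoxyethyne, `[CH:6]#[C:1]OC`, in the methoxy member. The same two bonds form in both reactions: C7-C1 and O4-C6. No pair of bonded atoms comes apart as drawn: N5 stays joined to C7 and to O4, and C1 stays joined to C6. The one group that is changed stands directly on C1, an atom that gains a bond: a methyl group in the methyl member, and a methoxy group, joined through its oxygen atom, in the methoxy member. The products, `C[c:1]1[cH:6][o:4][n:5][c:7]1-c1cccc(Cl)c1` for the methyl member and `CO[c:1]1[cH:6][o:4][n:5][c:7]1-c1cccc(Cl)c1` for the methoxy member, are isoxazoles: each has a five-membered ring of O4, N5, C7, C1 and C6, with the chlorophenyl ring on C7 and a hydrogen atom on C6.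

The zero of both barriers is the separated molecules; at 1.0 kcal/mol or less a gap counts as too close to call; the numbers compared are electronic energies in the gas phase; the geometries come from B3LYP-D3(BJ)/def2-SVP for both levels. At M06-2X/def2-TZVP the barrier is 20.3 kcal/mol for the methyl member and 19.3 kcal/mol for the methoxy member: 1.0 kcal/mol apart, and so too close to call. At ωB97M-V/def2-TZVP, the methyl member has a barrier of 16.8 kcal/mol and the methoxy member one of 15.7 kcal/mol; the gap is 1.1 kcal/mol, and the lower barrier is the methoxy member's. The change from M06-2X/def2-TZVP to ωB97M-V/def2-TZVP moves the methyl member's barrier by -3.5 kcal/mol and the methoxy member's by -3.6 kcal/mol: the gap (the methoxy member's barrier less the methyl member's) goes from -1.0 kcal/mol to -1.1 kcal/mol and so moves by 0.1 kcal/mol. Across 245 counted pairs of 172 reactions in this class, a single barrier moves by a median of 3.1 kcal/mol, the gap of a pair by a median of 0.2 kcal/mol, signs left aside; eight of ten gaps stay within 0.5 kcal/mol; of the 122 pairs with a called gap at M06-2X/def2-TZVP the order is the same at ωB97M-V/def2-TZVP for 112, the other way round for none and too close to call for 10; this pair is one of those counted. When a further pair of the class is taken up, carry the gap over from M06-2X/def2-TZVP to ωB97M-V/def2-TZVP unchanged and allow 0.5 kcal/mol, which covers eight cases of ten; the barriers themselves move at least twice as far: 3.1 kcal/mol in the median against 0.2 kcal/mol; none of these numbers says how accurate either level is. Worked on this pair: a move of 0.1 kcal/mol, within the allowance of 0.5 kcal/mol; the order of the two is too close to call at M06-2X/def2-TZVP and called at ωB97M-V/def2-TZVP, with the methoxy member the lower.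

How often such an estimate holds was counted on some computed cases of the class; for further cases it may hold less often.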